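`COC(OC)[C@H](C)[c:3]1[n:8][s:6][c:7](=O)[o:2]1`

Let us start with what is on the board. We have a five-membered ring holding O2, C3, N8, S6 and C7, drawn here for the dimethoxymethyl member: `COC(OC)[C@H](C)[c:3]1[n:8][s:6][c:7](=O)[o:2]1`. C3 carries the side chain, and C7 carries the carbonyl oxygen outside the ring. Two bonds must break, C3-O2 and S6-C7, and the ring falls apart into carbon dioxide and the open fragment `COC(OC)[C@H](C)C#[N+][S-]`.

Now the side chain. The atom attached to C3 is a saturated carbon with a methyl group and a hydrogen on it, and this part is common to both members. The next carbon out holds the change, two bonds from C3. The dimethoxymethyl member has a second methoxy group on that carbon, where the methoxymethyl member, `COC[C@H](C)c1nsc(=O)o1`, has a hydrogen. The reacting atoms carry the same neighbours in both members.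

What would we look for from the structures alone? The forecaster reasoned that the side chain stood out of conjugation with the ring, and that its influence would have to be inductive or through-space. Both kinds of influence should fade across the saturated carbon. The forecaster judged that the effects in play would be small and would partly cancel. The forecaster concluded that the two barriers would be the same.

The level is ωB97M-V/def2-TZVP//B3LYP-D3(BJ)/def2-SVP in the gas phase and the energies are given in electronic energy, unless something else is named; a barrier is counted from the reactant at its lowest located minimum. The blind forecast that the two barriers would come out about the same does not hold: the barrier in electronic energy above the reactant at its lowest located minimum at ωB97M-V/def2-TZVP//B3LYP-D3(BJ)/def2-SVP in the gas phase for the methoxymethyl member, 38.5 kcal/mol, is higher than that for the dimethoxymethyl member, 37.4 kcal/mol. On the size of the gap, the blind forecast of 0.4 kcal/mol for the gap between the two barriers in electronic energy above the reactant at its lowest located minimum at ωB97M-V/def2-TZVP//B3LYP-D3(BJ)/def2-SVP in the gas phase came out 0.7 kcal/mol too small. Read from one member to the other, the barrier in electronic energy above the reactant at its lowest located minimum at ωB97M-V/def2-TZVP//B3LYP-D3(BJ)/def2-SVP in the gas phase of the methoxymethyl member lies 1.1 kcal/mol above that of the dimethoxymethyl member.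

Now we turn to the saddle points themselves. The varied group hangs from the chain on C3. The bond to ask about next is C3-O2, and then S6-C7. The bond orders are of Wiberg's kind, in the IAO basis, at B3LYP-D3(BJ)/def2-SVP. Side by side, the two members are about the same in the C3-O2 distance, the S6-C7 distance, the share of its change in bond order that C3-O2 has made and the share of its change in bond order that S6-C7 has made, all at the transition state.

How do the two breaking bonds stand within each member? At the transition state of the dimethoxymethyl member, S6-C7 is less advanced than C3-O2. At the transition state of the methoxymethyl member, C3-O2 is further along than S6-C7.

Where do the saddle points sit along the path? The transition state is late in both members.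

And where does the step end, once the two fragments have moved apart? The reaction energy in electronic energy between the separate, relaxed molecules of the two sides at ωB97M-V/def2-TZVP//B3LYP-D3(BJ)/def2-SVP in the gas phase for the dimethoxymethyl member, 21.3 kcal/mol, and that for the methoxymethyl member, 21.6 kcal/mol, are about the same.

Last, we go back to the barriers once more, at the level of the geometry optimisation. The barrier in electronic energy above the reactant at its lowest located minimum at B3LYP-D3(BJ)/def2-SVP in the gas phase for the dimethoxymethyl member, 31.0 kcal/mol, is lower than that for the methoxymethyl member, 32.2 kcal/mol.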